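What could the forecaster see, and what was hidden from it? It saw the two drawn structures, the list of changing bonds, the level and the medium. It saw no number from the calculation.

What do the structures show? The reactant is `C[C:3]1([C:9]2(O)C[C:7]2=O)C[O:2]1`. It holds two three-membered rings joined through the bond between C3 and C9. One ring is an epoxide, in which O2 is bonded to C3 and to a methylene carbon, and C3 also bears a methyl group. The other ring is a cyclopropanone, in which C9 bears a hydroxyl group and C7 is the carbonyl carbon. The product is `C[C:3]1=[C:9](O)C[C:7](=O)[O:2]C1`, a single six-membered ring in which O2 sits between C7 and the methylene carbon.

Which bonds must change? C7-C9 breaks. C3-O2 breaks. C7-O2 forms. The bond C9-C3 rises to a double bond. The reacting atoms C3, C9, C7 and O2 form a ring of four atoms at the transition state.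

How did the forecaster reason about the geometry? The forecaster thought that the cyclopropanone bond to C9 would stretch very easily, and it reasoned that the hydroxyl group on C9 would stabilise the charge developing there. The forecaster pictured O2 as an internal nucleophile attacking C7. It expected the new bond to oxygen to be advanced before the epoxide bond at C3 let go. The forming contact should therefore be fairly short, and the breaking epoxide bond should be stretched only slightly from its value in the reactant.

How did it reason about the barrier and the look of the transition state? The forecaster argued that cyclopropanone opening would be intrinsically easy, and it thought that the hydroxyl and methyl groups would stabilise every developing charge. It expected a barrier under that of a neutral pericyclic shift, though it reasoned that the oxygen nucleophile would keep the barrier from vanishing. The forecaster judged that one bond well formed and another only beginning to break, set against a large release of energy, would make a central transition state.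

What does the saddle point look like in the calculation? The calculation gives C7-C9 at 1.59 Å and C3-O2 at 2.06 Å and C7-O2 at 2.08 Å at the transition state. On the two bonds to oxygen: C3-O2 at the transition state, 2.06 Å, and C7-O2, 2.08 Å, are about the same.

How far has each bond changed there? A word on the quantities: the charges are IAO charges and the bond orders are of Wiberg's kind, in the IAO basis, at B3LYP-D3(BJ)/def2-SVP on the data set's geometries. The calculation gives a bond order of 1.16 for C9-C3 at the transition state. On the two breaking bonds: C7-C9 has made 20% of its change in bond order, and C3-O2 has made 59% of its change in bond order. For the forming bond, C7-O2 has made 24% of its change in bond order. The forecaster's guess that C7-O2 would be advanced before C3-O2 let go does not hold. Over these bonds, the three forming and breaking bonds have made 35% of their change in bond order on average. The oxygen carries -0.52 e on O2, and the carbon that it leaves carries 0.21 e on C3.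

How high is the barrier? On the convention: energies are given in electronic energy at B3LYP-D3/TZVP in the gas phase, unless something else is named, and a barrier is counted from the reactant as the data set optimised it on its own. Bond orders and charges are ours, at B3LYP-D3(BJ)/def2-SVP on the geometries of the RGD1 data set; the energies are that set's own, at B3LYP-D3/TZVP; the set assigned the saddle point to this reaction with a trained classifier, and it reports no path followed from it at a DFT level. The data set lists this step in the opposite direction: the side told here as the reactant is the one that it lists as the product, and the barrier told here is counted from the data set's own energies of the saddle point and of that side. The calculation gives a barrier of 43.8 kcal/mol in electronic energy at B3LYP-D3/TZVP in the gas phase (above the reactant as the data set optimised it on its own). For the two sides it gives a reaction energy of -64.3 kcal/mol in electronic energy at B3LYP-D3/TZVP in the gas phase (between the molecules of the two sides, each as the data set optimised it on its own). For the way back it gives a reverse barrier in electronic energy at B3LYP-D3/TZVP in the gas phase (above the product as the data set optimised it on its own) that comes to 108.1 kcal/mol.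

What became of each item? On the breaking epoxide bond: the blind forecast of 1.75 Å for C3-O2 at the transition state is 0.31 Å shorter than the calculated value. On the forming bond: the forecast of 1.95 Å for C7-O2 is 0.13 Å shorter than the calculated value and counts as a hit. On the look of the transition state: the blind forecast that the transition state would be central does not hold: the transition state is early. On the barrier: the blind forecast of 28.0 kcal/mol for the barrier in electronic energy at B3LYP-D3/TZVP in the gas phase (above the reactant as the data set optimised it on its own) lies 15.8 kcal/mol under the calculated value.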